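Which bonds between the labelled atoms have to be made and broken in `C[c:2]1[n:10][cH:4][cH:11][n:3][n:6]1.COC(=O)O[CH:9]=[CH2:1]>>COC(=O)O[C@@H:9]1[C@:2]2(C)[N:10]=[CH:4][C@@H:11]([N:3]=[N:6]2)[CH2:1]1`?

The step drawn here, read from left to right, is a Diels-Alder reaction of an azine with an alkene.

What are the two molecules? `C[c:2]1[n:10][cH:4][cH:11][n:3][n:6]1` is a six-membered ring of three carbons and three nitrogens, joined in the sequence C2, N10, C4, C11, N3, N6 and back to C2. N3 and N6 are neighbours, and N10 stands between C2 and C4. C2 bears a methyl group, while C4 and C11 each bear one hydrogen. `[CH2:1]=[CH:9]OC(=O)OC` is an alkene with C9 double-bonded to C1. C1 is a methylene end. C9 bears one hydrogen and the oxygen of a methyl carbonate group.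

Which bonds are new? Two bonds form: C2-C9 and C11-C1. C2 and C11 are three bonds apart along either side of the ring. The carbon with the carbonate oxygen joins the ring carbon with the methyl group, and the methylene end joins the ring carbon with the hydrogen.

Which bonds change their order? In the alkene, C9-C1 drops to a single bond. In the ring, C2-N6, N3-C11, C2-N10 and C4-C11 each drop to a single bond. N6-N3 rises to a double bond, and N10-C4 rises to a double bond. No atom leaves either molecule.

What is new in `COC(=O)O[C@H:9]1[CH2:1][C@H:11]2[CH:4]=[N:10][C@:2]1(C)[N:6]=[N:3]2`? The skeleton is bicyclic. C2 and C11 are its bridgeheads, linked by three bridges of two atoms each: C9 and C1, N10 and C4, N6 and N3. C2 now bears the methyl group, N10, N6 and C9, and C11 bears its hydrogen, C4, N3 and C1.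

Counted from the separated molecules; in this class two molecules meet at the saddle point; all at B3LYP-D3(BJ)/def2-SVP, geometries and harmonic frequencies too, as ideal gases at 298.15 K and 1 atm each.

Added here are the changes in zero-point energy and thermal enthalpy and the entropy term, which is minus the temperature times the change in entropy.

In electronic energy 18.8 kcal/mol, in free energy 35.2 kcal/mol: this reaction's correction comes to +16.4 kcal/mol.

The entropy term alone comes to +15.6 kcal/mol: at the saddle point two molecules move as one unit, and free motion has turned into vibration.

Four in five of 223 counted reactions of the class show a correction from +15.1 kcal/mol to +17.0 kcal/mol, median +16.0 kcal/mol; here it lies inside that range.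

What to try on a further reaction of the class: add 16.0 kcal/mol, allow a margin of 1.0 kcal/mol; at least four cases in five stayed inside that.

This reaction's own sum, 34.8 kcal/mol, misses the computed 35.2 kcal/mol by 0.4 kcal/mol: inside the margin.

How often such an estimate holds was counted on some computed cases of the class; for further cases it may hold less often.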